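What could the forecaster see, and what not? It saw the drawn structures, the bonds that change, the method and the medium; it saw no number from the calculation. The reactant is `C[C:6](O[CH2:8]C)=[O+:7][CH2-:2]` and the product is `C[C@H:6]1O[C@@H:8](C)[CH2:2][O:7]1`. As drawn, C2 carries a formal negative charge and O7 a formal positive one, and the product has neither. Between the two pictures C8-H8 breaks, C6-H8 forms and C8-C2 forms, so a ring of five atoms closes in the product. At the saddle point the reacting atoms form a ring of five atoms as well.

How would somebody reason from that alone? The forecaster pictured H8 leaving C8 as a hydride for C6, and it reasoned that C2 would then bond to C8. The forecaster thought that the methyl group on C8 would support positive character growing at that carbon. It reasoned that the methyl group and the ether oxygen next to C6 would take away some of the pull of C6 on the hydride. The forecaster judged that the release of energy should come from a charge-separated species collapsing into a neutral ring with two new bonds. Against this, it reasoned that the chain would have to reorganise to let H8 bridge C8 and C6, and it expected this cost to keep the barrier from being small. For the hydrogen, the forecaster expected a place roughly between its two carbons, and it thought the release of energy would keep H8 somewhat closer to C8. The forecaster concluded that the transition state should be central, since it thought that three bond changes would all need to be in progress there.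

What has to be known about the geometry? In the reactant the calculation gives C8-H8 at 1.10 Å in the reactant as the data set optimised it, and in the product it gives C6-H8 at 1.10 Å in the product as the data set optimised it and C8-C2 at 1.53 Å. The saddle point shows lengths of 1.38 Å for C8-H8 and 2.50 Å for C8-C2 and 1.39 Å for C6-H8 at the transition state, and it has a single imaginary frequency of 1625i cm-1.

What does a length say about bonding? That needs a scheme: the bond orders are of Wiberg's kind, in the IAO basis and the charges are IAO charges, at B3LYP-D3(BJ)/def2-SVP on the data set's geometries. With it the calculation gives a C8-H8 bond order of 0.49 at the transition state, a C6-H8 bond order of 0.42 and a C8-C2 bond order of 0.33. On how far each has come: C8-H8 stands at 47% of its change in bond order, and C6-H8 stands at 46% of its change in bond order. For the ring-closing bond, C8-C2 stands at 32% of its change in bond order. As an average, the three forming and breaking bonds have made 42% of their change in bond order on average.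

Is H8 a hydride by its charge? The calculation gives H8 with a charge of 0.14 e in the reactant as the data set optimised it and H8 with a charge of 0.13 e at the transition state. For the formally anionic carbon it gives C2 with a charge of -0.40 e in the reactant as the data set optimised it and C2 with a charge of -0.19 e at the transition state.

How high is the barrier, and by what convention? Here energies are given in electronic energy at ωB97X-D3/def2-TZVP in the gas phase, unless something else is named, and a barrier is counted from the reactant as the data set optimised it. The data set of Grambow, Pattanaik and Green reports no path followed down from this saddle point; it checked that the motion of the imaginary mode fits the bonds that change; the energies at ωB97X-D3/def2-TZVP are the set's, and the bond orders, the charges and any energy named at B3LYP-D3(BJ)/def2-SVP are ours, on the set's geometries. The data set lists this step in the opposite direction: the side told here as the reactant is the one that it lists as the product, and the barrier told here is counted from the data set's own energies of the saddle point and of that side. The calculation gives a barrier in electronic energy at ωB97X-D3/def2-TZVP in the gas phase (above the reactant as the data set optimised it) that comes to 48.0 kcal/mol. For the two sides it gives a -75.8 kcal/mol reaction energy in electronic energy at ωB97X-D3/def2-TZVP in the gas phase (between the two sides as the data set optimised them). The way back has a reverse barrier of 123.8 kcal/mol in electronic energy at ωB97X-D3/def2-TZVP in the gas phase (above the product as the data set optimised it).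

Now the verdicts, item by item. On the breaking bond: the blind forecast of 1.28 Å for C8-H8 at the transition state was 0.10 Å too short, which counts as a hit. On the new bond to hydrogen: the forecast of 1.42 Å for C6-H8 was 0.03 Å too long, which counts as a hit. On the place of the saddle point: the blind forecast that the transition state would be central holds: the saddle point is central. On the barrier: the blind forecast of 30.0 kcal/mol for the barrier in electronic energy at ωB97X-D3/def2-TZVP in the gas phase (above the reactant as the data set optimised it) was 18.0 kcal/mol too low.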